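Look at the step on the board: `[H]/N=[C:5](N)\[C:4](=N/[H])[NH2:2]>>N=[C:4]=[NH:2].[H]/N=[CH:5]/N`. The forecaster thought of a fragmentation, one molecule falling into two.

What can you read off the drawing before anyone thinks about energy? C4 and C5 are joined by a single bond, and each of these two carbons carries an imino group and an amino group. H2 sits on N2, the amino nitrogen on C4. On the right of the arrow, the former H2 stands on C5, and C4 is doubly bonded to N2 and to the other nitrogen in a small fragment of its own. The second fragment keeps C5 with its two nitrogens. So C5-H2 forms, N2-H2 breaks, C4-C5 breaks, and C4-N2 rises to a double bond, all in the same step.

Now follow the forecaster's reasoning from those structures. The forecaster pictured H2, N2, C4 and C5 as a ring of four atoms at the transition state. It reasoned that this was a four-centre hydrogen transfer coupled to the scission of C4-C5. How high should such a thing climb? The forecaster reasoned that the angles would be far from ideal, and that the barrier would be high on that account. The forecaster judged that the groups would help somewhat. It expected the substituents on C4 to ease the growth of the cumulated nitrogen-carbon-nitrogen unit. The two nitrogen groups on C5 should steady that carbon as it takes up the hydrogen. The forecaster still expected the barrier to stay high.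

And the shape of the saddle point? The forecaster reasoned that bond breaking would dominate in a transfer of this kind, and that the transition state would therefore be late. It expected C4-C5 to be considerably stretched by then. It expected H2 to stand closer to C5 than to N2, and it expected the new carbon-hydrogen bond to be moderately stretched relative to its final length.

Now open the calculation, and take one thing at a time. You need the convention for the energies: the level is ωB97M-V/def2-TZVP//B3LYP-D3(BJ)/def2-SVP in the gas phase and the energies are given in electronic energy, unless something else is named; a barrier is counted from the minimum at the reactant end of the path.

How high is the pass? The calculation arrives at a barrier of 94.5 kcal/mol in electronic energy above the minimum at the reactant end of the path at ωB97M-V/def2-TZVP//B3LYP-D3(BJ)/def2-SVP in the gas phase. The blind forecast of 58.0 kcal/mol for the barrier in electronic energy above the minimum at the reactant end of the path at ωB97M-V/def2-TZVP//B3LYP-D3(BJ)/def2-SVP in the gas phase was 36.5 kcal/mol too low. The other energy on this path is a reaction energy in electronic energy between the minima at the two ends of the path at ωB97M-V/def2-TZVP//B3LYP-D3(BJ)/def2-SVP in the gas phase that comes to 14.7 kcal/mol.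

What kind of point sits at the top? The optimised structure there has a single imaginary frequency of 1969i cm-1. Which atoms move in that mode? Of the stretching of the three forming and breaking bonds in the imaginary mode, C5-H2 makes up 56%. Of the stretching of the three forming and breaking bonds in the imaginary mode, N2-H2 makes up 43%. Of the stretching of the three forming and breaking bonds in the imaginary mode, C4-C5 makes up 1%.

Next, the distances, and you should take the carbon-carbon bond to begin with. The computed structures have C4-C5 at 1.52 Å at the reactant end of the path and C4-C5 at 2.00 Å at the transition state. The forecast of 2.10 Å for C4-C5 was 0.10 Å too long, which counts as a hit.

Now take the bond that H2 makes to C5. The path offers C5-H2 at 1.11 Å at the product end of the path and C5-H2 at 1.39 Å at the transition state. For this distance, the forecast of 1.42 Å for C5-H2 was 0.03 Å too long, which counts as a hit.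

And what of the nitrogen that H2 leaves? The calculation places N2-H2 at 1.01 Å at the reactant end of the path and N2-H2 at 1.33 Å at the transition state. So the forecast that H2 would stand closer to C5 than to N2 does not hold: it stands slightly closer to N2.

Distances alone give you no common scale across different bonds, so turn to bond orders, with one convention stated: charges are IAO charges and bond orders are Wiberg bond orders in the IAO basis, at B3LYP-D3(BJ)/def2-SVP. At the saddle point the calculation has C5-H2 with a bond order of 0.37 at the transition state, N2-H2 with a bond order of 0.37 and C4-C5 with a bond order of 0.37. The fourth bond on your list appears as C4-N2 with a bond order of 1.52.

How does the path run as a whole? Along the path the bonds change in one stage, with a synchronicity of 0.88 at the transition state.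

How far has each bond come? C4-C5 stands at 61% of its change in bond order at the transition state. N2-H2 stands at 59% of its change in bond order. C5-H2 stands at 40% of its change in bond order. On average the three forming and breaking bonds stand at 53% of their change in bond order. On the look of the saddle point, the blind forecast that the transition state would be late does not hold: the transition state is central.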